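The bonds to be made and broken can be read from `COC(=O)[c:9]1[cH:2][cH:3]oc(=O)[cH:4]1.CO[C:7]#[CH:6]>>COC(=O)[C:9]1=[CH:2][C@H:3]2OC(=O)[C@@H:4]1[C:7](OC)=[CH:6]2`: C4-C7 forms, C3-C6 forms, and none breaks.

The step drawn here, read from left to right, is a Diels-Alder reaction of a 2-pyrone with an alkyne.

What are the two molecules? The first, `COC(=O)[c:9]1[cH:2][cH:3]oc(=O)[cH:4]1`, is the pyrone: a six-membered ring that holds one oxygen atom and a lactone carbonyl group. Its four remaining ring atoms, C4, C9, C2 and C3, make up the diene. The second, `[CH:6]#[C:7]OC`, is methoxyacetylene, and its triple bond C7-C6 is the part that reacts.

What sits at the atoms that take up the new bonds? C3 carries one hydrogen and is bonded to the ring oxygen. C4 also carries one hydrogen, and its other neighbour outside the diene is the lactone carbonyl carbon. On the alkyne, C7 bears the methoxy group, while C6 is the terminal carbon and bears one hydrogen.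

What stands next to those atoms? C9 is a neighbour of C4 and bears the ester group. C2 is a neighbour of C3 and bears one hydrogen. The pairing as drawn joins the methoxy-bearing C7 to C4, beside the ester-bearing C9, and joins the hydrogen-bearing C6 to C3, beside the ring oxygen.

What happens to the bonds between these atoms? C4-C9 drops to a single bond, and C2-C3 drops to a single bond. C9-C2 rises to a double bond, and it carries the ester group at its C9 end. C7-C6 goes from a triple bond to a double bond, with the methoxy group still on C7.

What does the product look like? C4, C9, C2, C3, C6 and C7 now make up a six-membered carbocycle with two double bonds, C9-C2 and C7-C6. The ring oxygen and the lactone carbonyl carbon remain attached, and they form a bridge of two atoms between C3 and C4. Each of these two bridgehead carbons carries one hydrogen and is a stereocentre in the product as drawn.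

How far a bond has come means the share that it has made of its change in Wiberg bond order between the path's two ends; energies are electronic, at B3LYP-D3(BJ)/def2-SVP, in the gas phase, counted from the complex of the two partners. This step's barrier is 24.4 kcal/mol and its reaction energy -41.9 kcal/mol. The saddle point has C4-C7 at 2.25 Å (bond order 0.29) and C3-C6 at 2.27 Å (bond order 0.30).

On the mean the two forming bonds have come 30% of their way at the saddle point; the 375 steps of its class computed alike show a median of 33%, eight of ten between 31% and 34%: this step lies at the lower edge of that span, within a point of its end. Of these steps the half with a reaction energy of -32.2 kcal/mol or under has its saddle points at a median of 32%, the other half at 34%: in this class the bonds have come less far at the saddle points of the more downhill steps; this step is of the more downhill half. Over 167 classes computed alike the classes' saddle points lie at a median of 26% in the most downhill third of the classes, by their median reaction energies (-107.9 kcal/mol to -35.0 kcal/mol), of 39% in the middle third and of 51% in the third at the uphill end (-7.8 kcal/mol to +38.4 kcal/mol); this step's class, at -32.2 kcal/mol, stands in the middle third; for related steps textbooks know this direction, the more downhill the earlier the saddle point, as the Hammond postulate. On a next step of this step's class allow for 2 points to either side of the class's median: eight of ten or more of its steps lie within that; less far the more downhill that next step is.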